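Start with the bonds you have to make: reading `O=[C:4]=[C:5](Cl)Cl.COC(OC)[C:1]#[C:3]C(F)(F)F>>COC(OC)[C:1]1=[C:3](C(F)(F)F)[C:4](=O)[C:5]1(Cl)Cl`, you need C5-C1 and C4-C3. Neither partner loses an atom. C5-C4 drops to a single bond, and the triple bond C3-C1 ends up as the double bond of the ring. As drawn, from left to right, this step is a [2+2] cycloaddition of a ketene with an alkyne to a cyclobutenone. Partner A is `O=[C:4]=[C:5](Cl)Cl`, which bears C4 and C5, and partner B is `COC([C:1]#[C:3]C(F)(F)F)OC`, which bears C1 and C3.

Now look at what sits on the reacting atoms. C4 carries the oxygen, C5 carries two chlorines, C3 carries the trifluoromethyl group, and C1 carries a carbon with two methoxy groups. The ring of the product counts four atoms. Keep some questions in mind. What does the saddle point look like? Which partner gives electrons? What does it cost to bend each partner into shape? How high is the climb, and where does it end?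

Take the saddle point. The optimised structure has lengths of 2.95 Å for C5-C1 and 1.87 Å for C4-C3 at the transition state. The product end, for scale, has C5-C1 measuring 1.52 Å at the product end of the path and C4-C3 measuring 1.50 Å. Bond orders are Wiberg bond orders in the IAO basis and charges are IAO charges, at B3LYP-D3(BJ)/def2-SVP. So how far has each new bond come? The bond order of C4-C3 at the transition state, 0.41, is larger than that of C5-C1, 0.09, and at the transition state, C5-C1 is less advanced than C4-C3. And the motion across the saddle point? You find a single imaginary frequency of 328i cm-1, and of the stretching of the two forming bonds in the imaginary mode, C4-C3 makes up 97%. Where on the path are you? The two forming bonds have made 25% of their change in bond order on average at the transition state, and the transition state is early.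

Which partner gives electrons? The gap from the HOMO of partner B to the LUMO of partner A at B3LYP-D3(BJ)/def2-SVP, 5.3 eV, is smaller than the gap from the HOMO of partner A to the LUMO of partner B at B3LYP-D3(BJ)/def2-SVP, 6.2 eV. Follow C4, the carbon that carries the oxygen: the calculation has a charge of 0.43 e on C4 at the reactant end of the path and then a charge of 0.31 e on C4 at the transition state.

Now the energies. Unless something else is named, an energy here is an electronic energy at PBE0-D3(BJ)/def2-SVP on geometries from B3LYP-D3(BJ)/def2-SVP in the gas phase and a barrier is counted from the complex of the two partners. How high is the climb? The calculation arrives at a barrier that comes to 17.8 kcal/mol in electronic energy above the complex of the two partners at PBE0-D3(BJ)/def2-SVP//B3LYP-D3(BJ)/def2-SVP in the gas phase. And the price of bending each partner? The 19.9 kcal/mol of electronic energy to distort partner A, the 5.6 kcal/mol of electronic energy to distort partner B and the electronic interaction energy of -13.9 kcal/mol between them add up to the barrier of 11.6 kcal/mol in electronic energy above the separated molecules at B3LYP-D3(BJ)/def2-SVP in the gas phase. Where does the step end? You finish with a reaction energy of -62.2 kcal/mol in electronic energy between the minima at the two ends of the path at PBE0-D3(BJ)/def2-SVP//B3LYP-D3(BJ)/def2-SVP in the gas phase. This step's reaction energy is better taken from ωB97M-V/def2-TZVP, which on the same geometries gives -52.4 kcal/mol. ωB97M-V/def2-TZVP also gives this step a barrier of 24.7 kcal/mol above the complex of the two partners, though it may overshoot there.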